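`C1COC(C[C:3]#[CH:6])O1.C[S:9][OH:1]`

I start with the two molecules as drawn. The first is a terminal alkyne: C6 carries one hydrogen, and C3 carries a methylene group. That methylene group is joined to a carbon of a five-membered ring, and this ring carbon sits between the two ring oxygens. The second molecule is small: S9 carries a methyl group and O1, and O1 carries H1.

Now the whole step: `C1COC(C[C:3]#[CH:6])O1.C[S:9][OH:1]>>C[S@:9]([C:3](CC1OCCO1)=[CH2:6])=[O:1]`

I read the right side atom by atom. S9 still holds its methyl group and O1, and it now holds C3 as well. The former H1 now stands on C6, which makes C6 a methylene end. C3 keeps its side chain, and the ring with its two oxygens is drawn unchanged. So two bonds form and one breaks: C6-H1 forms, C3-S9 forms, O1-H1 breaks. C6-C3 is drawn triple on the left and double on the right, and S9-O1 is drawn single on the left and double on the right.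

As drawn, from left to right, this step is a syn addition of a sulfenic acid to an alkyne over five centres, giving the vinyl sulfoxide.

Next I fix where the structures come from. The saddle point and the minima on both sides were optimised at B3LYP-D3(BJ)/def2-SVP in gas phase. Every other level here is a single point on those geometries. That leaves me four questions. How high is the barrier at the level of the geometries? What does each other level give for this same saddle point? What reaction energy belongs to each level? And how large is each shift in the barrier?

I settle the convention now. Energies are given in electronic energy at B3LYP-D3(BJ)/def2-SVP in the gas phase and a barrier is counted from the separated molecules, unless something else is named.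

I begin at home: this step has a barrier of 4.9 kcal/mol in electronic energy above the separated molecules at B3LYP-D3(BJ)/def2-SVP in the gas phase. I keep the same basis set for the next level, and the saddle point comes out with a barrier of 11.7 kcal/mol in electronic energy above the separated molecules at B3LYP/def2-SVP//B3LYP-D3(BJ)/def2-SVP in the gas phase. Then I change the basis set, and the calculation finds a barrier of 12.7 kcal/mol in electronic energy above the separated molecules at B3LYP/6-31G(d)//B3LYP-D3(BJ)/def2-SVP in the gas phase. I keep that basis set and change the functional, which brings me to a barrier of 10.8 kcal/mol in electronic energy above the separated molecules at M06-2X/6-31G(d)//B3LYP-D3(BJ)/def2-SVP in the gas phase.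

Now the two ends of the step. What separates the two reactants from the vinyl sulfoxide? At home, the step has a reaction energy that comes to -29.9 kcal/mol in electronic energy between the separate, relaxed molecules of the two sides at B3LYP-D3(BJ)/def2-SVP in the gas phase. I take the levels in the same order. The next one yields a reaction energy that comes to -21.5 kcal/mol in electronic energy between the separate, relaxed molecules of the two sides at B3LYP/def2-SVP//B3LYP-D3(BJ)/def2-SVP in the gas phase. After the change of basis set comes a reaction energy that comes to -25.6 kcal/mol in electronic energy between the separate, relaxed molecules of the two sides at B3LYP/6-31G(d)//B3LYP-D3(BJ)/def2-SVP in the gas phase. The last level yields a reaction energy that comes to -28.9 kcal/mol in electronic energy between the separate, relaxed molecules of the two sides at M06-2X/6-31G(d)//B3LYP-D3(BJ)/def2-SVP in the gas phase.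

Back to the saddle point, for the last question. I hold each barrier against the home barrier, in the same order again. I start with the level that shares its basis set with home. From B3LYP-D3(BJ)/def2-SVP to B3LYP/def2-SVP//B3LYP-D3(BJ)/def2-SVP the barrier, counted from the separated molecules, rises by 6.8 kcal/mol; both barriers are in electronic energy in the gas phase. Now the level with the other basis set. From B3LYP-D3(BJ)/def2-SVP to B3LYP/6-31G(d)//B3LYP-D3(BJ)/def2-SVP the barrier, counted from the separated molecules, rises by 7.8 kcal/mol (this shift includes the effect of dropping the dispersion correction); both barriers are in electronic energy in the gas phase. One level remains. From B3LYP-D3(BJ)/def2-SVP to M06-2X/6-31G(d)//B3LYP-D3(BJ)/def2-SVP the barrier, counted from the separated molecules, rises by 5.9 kcal/mol; both barriers are in electronic energy in the gas phase.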